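Student: Which number is really the barrier for this step?

Tutor: Take the structures as drawn: `C(c1nc([C@@H]2CN3CC[C@H]2C3)c[n:5]c1)C.c1c(F)ccc(c1)[CH2:4][Br:3]>>c1([C@H]2[C@H]3CCN(C3)C2)c[n+:5](cc(CC)n1)[CH2:4]c1ccc(F)cc1.[Br-:3]`. N5 sits in a six-membered ring with one other ring nitrogen, and its two ring neighbours are carbons that each carry one hydrogen. The ethyl group and the bicyclic amine stand on the ring carbons beyond those two. C4 is a methylene carbon bearing Br3 and a ring with fluorine opposite the point of attachment. Between the two sides N5-C4 forms and C4-Br3 breaks, and the product side has a formal positive charge on N5 beside a bromide anion.

In kind, the step is a substitution of halide by a pyridine-type ring nitrogen.

So what is open? How high does the saddle point lie? Does its height change with the kind of energy? Does it change with the zero of the count?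

For the answers we need a convention: the measure is gas-phase electronic energy, from the separated molecules, except where stated. The energies and structures rest on the neural network potential OrbMol v2. In those terms this step has a 25.8 kcal/mol barrier in electronic energy above the separated molecules. The path started from a single initial conformer.

Now go from bare electronic energy to free energy. The treatment of low modes after Grimme gives each vibration an entropy between that of a harmonic oscillator and that of a free rotor, closer to the rotor the softer the vibration, while zero-point energy and enthalpy remain harmonic. In free energy (298 K, 1 atm, low modes treated after Grimme), the barrier from the separate molecules stands 14.1 kcal/mol higher than in electronic energy. Quoted that way, this step has a 39.9 kcal/mol barrier in free energy above the separated molecules.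

What about the zero? Two partners offer two choices: the molecules apart, or the two lying together at a minimum of their own. On that second zero this step has a 33.4 kcal/mol barrier in electronic energy above the complex of the two partners. Counting from the two partners' complex instead of the separate molecules adds 7.6 kcal/mol to the electronic barrier. Turning to free energy once more, the step has a 33.7 kcal/mol barrier in free energy above the complex of the two partners. The potential imitates ωB97M-V with def2-TZVPD.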